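`O=c1o[cH:8][cH:1][cH:3][cH:4]1.[CH:6]#[CH:7]>>O=C1O[C@H:8]2[CH:1]=[CH:3][C@@H:4]1[CH:6]=[CH:7]2`

`O=c1o[cH:8][cH:1][cH:3][cH:4]1.CS[C:7]#[CH:6]>>CS[C:7]1=[CH:6][C@H:4]2C(=O)O[C@@H:8]1[CH:1]=[CH:3]2`

Each of the two reactions drawn here, read from left to right, is a Diels-Alder reaction of a 2-pyrone with an alkyne.

In the hydrogen member and the methylthio member alike, the pyrone is the same molecule: a ring of six atoms in which a carbonyl carbon and a ring oxygen are neighbours. From that oxygen the remaining ring atoms run C8, C1, C3 and C4, and C4 closes the ring at the carbonyl carbon. The partner in each member is an alkyne with C6 and C7 as its two triply bonded carbons. Two bonds form in each member, C4-C6 and C8-C7, and no bond breaks as drawn. Within the pyrone, C3-C1 rises to a double bond, and C4-C3 and C1-C8 each drop to a single bond. C6-C7 drops from a triple to a double bond. The one changed group stands on C7, an atom that gains a bond. C7 bears a hydrogen in the hydrogen member and a methylthio group, attached through sulfur, in the methylthio member. C6 bears a hydrogen in both. Each product is a bridged bicyclic lactone with C4 and C8 as bridgeheads. Three bridges of two atoms join them: the carbonyl carbon with the ring oxygen, C3 with C1, and C6 with C7.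

Each structure is the one optimised in the gas phase, with the solvent model added by a single-point calculation; the numbers compared are electronic energies at B3LYP-D3(BJ)/def2-SVP; which barrier is the lower is said only for gaps over 1.0 kcal/mol; the two barriers have the same kind of zero: the separated molecules.

The hydrogen member's barrier stands at 19.6 kcal/mol and the methylthio member's at 16.8 kcal/mol in the gas phase; the methylthio member's is the lower by 2.8 kcal/mol.

For the hydrogen member the barrier in a conductor-like polarizable continuum model of acetonitrile is 20.5 kcal/mol, for the methylthio member it is 18.1 kcal/mol: the two lie 2.4 kcal/mol apart, and the methylthio member has the lower barrier.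

Going from the gas phase to the conductor-like model of acetonitrile, the barrier of the hydrogen member moves by +0.9 kcal/mol, that of the methylthio member by +1.3 kcal/mol; the gap between the two, counted as the methylthio member's barrier less the hydrogen member's, changes from -2.8 kcal/mol to -2.4 kcal/mol, by 0.4 kcal/mol.

Taking the counted pairs of the class together, 533 pairs of 315 reactions, by size, the median move is 1.2 kcal/mol for a barrier and 0.5 kcal/mol for a gap, and eight gaps of ten move by 0.9 kcal/mol or less; counted over the 344 pairs whose gap is called in the gas phase: the same order in the conductor-like model of acetonitrile in 308, the other order in none, too close to call in 36; this pair is among those counted.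

For a further pair of this class, what the gap is in the gas phase serves as the estimate in the conductor-like model of acetonitrile, and eight of ten stay within 0.9 kcal/mol of that; against a gap's 0.5 kcal/mol, a barrier's own median move is 1.2 kcal/mol: twice as much or more; these numbers leave aside how near the continuum model comes to the truth.

This pair's gap moves by 0.4 kcal/mol, within the allowance of 0.9 kcal/mol; the pair's order holds: the methylthio member has the lower barrier in the gas phase and in the conductor-like model of acetonitrile.

How often such an estimate holds was counted on some computed cases of the class; for further cases it may hold less often.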